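`CC[C@H](C[C:5](c1ccc(Cl)c(Cl)c1)=[O:1])N1CCCC1.[RuH:4]<-1<-2<-3<-4<-56(<-[NH:3](CC[O]6)C)<-[cH]6[c]1(C)[cH]5[c]2([cH]3[c]46C)C`

The dichlorophenyl ring and the chain ending in a pyrrolidine ring stay on C5 on both sides of this step, and the alkoxide oxygen stays on Ru4 throughout. You asked what it costs to carry this ketone over to its alcohol, and where the moving atoms stand at the top of the climb. Here is the step, a ketone meeting a ruthenium hydride: `CC[C@H](C[C:5](c1ccc(Cl)c(Cl)c1)=[O:1])N1CCCC1.[RuH:4]<-1<-2<-3<-4<-56(<-[NH:3](CC[O]6)C)<-[cH]6[c]1(C)[cH]5[c]2([cH]3[c]46C)C>>CC[C@H](C[C@@H:5](c1ccc(Cl)c(Cl)c1)[OH:1])N1CCCC1.[Ru:4]<-1<-2<-3<-4<-56([O]CC[N:3]6C)<-[cH]6[c]1(C)[cH]2[c]5([cH]4[c]63C)C`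

At the start Ru4 bears mesitylene and an amino alkoxide. H4 sits on the metal as well, and H3 sits on N3 beside a methyl group, while the carbonyl of the ketone joins C5 to O1. In kind, the step is a transfer of two hydrogens, one from ruthenium and one from nitrogen, to a carbonyl group. As drawn, C5-H4 and O1-H3 form, and Ru4-H4 and N3-H3 break. Both geometries and energies were obtained with a neural network potential named OrbMol v2. At the start and at the end the two drawn molecules make up one complex. This is one step of the cycle, from a complex treated as formed. The aromatic ring on C5 faces the ring ligand of Ru4, and the opposite arrangement was not computed.

The forecaster saw the structures, the type of step, the method and a remark on the start, but no number. The forecaster pictured H4 and H3 moving to the carbonyl in one concerted but uneven event, with the ketone never attaching to ruthenium. It reasoned that the hydride would lead, as the hydrogen bond from N3 to O1 made C5 more electrophilic, and that the proton would follow at little extra cost. It judged that the dichlorophenyl ring made C5 a better hydride acceptor, though that ring lost some conjugation as C5 pyramidalised. It expected contact between this ring and the polarised hydrogens of the electron-rich arene to help at the transition state, yet it reasoned that much of that contact already existed in the starting minimum. It took the side chain to add mainly dispersion, with its basic nitrogen standing apart from the event. The forecaster judged the climb modest, as it began from a minimum held together by a hydrogen bond. It reasoned that the hydride was a strong donor but that the amido centre forming on the metal placed the saddle point central to slightly late, with the new bond at C5 still well stretched and the old one at Ru4 stretched only a little.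

Now for the calculation. OrbMol v2 approximates ωB97M-V/def2-TZVPD; a small network taught at this level on like steps corrected the electronic energies. Start with the energies of the step. The scale is gas-phase electronic energy, from the starting minimum. The step takes a climb of 16.3 kcal/mol to the saddle point. The start is one located arrangement of the partners, in one conformer, which need not be the lowest. The guess for the barrier, 8.0 kcal/mol, ended up 8.3 kcal/mol too low. The end minus the start comes to 0.4 kcal/mol, and the two count as level. Zero-point energy is missing from the electronic energies, and a hydrogen moves in this step.

Turn next to the geometry. At the transition state the hydride lies nearer to carbon than to the metal but still bridges both, and the proton is on the move. C5-H4 is 1.20 Å at the top, and Ru4-H4 comes to 2.03 Å at the top. On C5-H4 at the saddle point the forecaster named 1.60 Å, which is 0.40 Å too long. The forecast of 1.73 Å for Ru4-H4 at the saddle point proved 0.30 Å too short. For the proton, N3-H3 reads 1.15 Å at the top, and O1-H3 is 1.37 Å at the top. The angle Ru4-H4-C5 measures 148° at the top, and at the top the angle N3-H3-O1 comes to 169°. O1-C5 reads 1.33 Å at the top, and at the top Ru4-N3 measures 2.11 Å. Bond lengths at the start and the end are left out, as too few were checked. A stop on the way, at an ion pair in which only the hydride has moved, is not ruled out by this method, and it would mean a second saddle point.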